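Look at what sits on the two reacting carbons in `N[C@@H:8]([OH:3])[C@@H:9](N)[OH:6]>>N[C@H:8]([OH:6])[C@H:9](N)[OH:3]`: C8 and C9 are bonded to each other, and each bears an amino group, a hydroxyl group and one hydrogen. What changes in this step is this: two carbon-oxygen bonds form and two carbon-oxygen bonds break; the class of this step holds steps that start from one molecule, taken from two public data sets and computed anew, that share one pattern of such changes with it. Membership goes by the changing bonds and by which of them share an atom, not by what else the molecule bears; the largest member has 9 non-hydrogen atoms. What is this molecule, then? You have a chain of two carbons, with six non-hydrogen atoms in all: the two carbons, two nitrogens and two oxygens. Which oxygen sits where? In the reactant, O3 is the hydroxyl oxygen on C8 and O6 is the hydroxyl oxygen on C9. Now take each carbon in turn. At C8, the bond C8-O3 breaks and the new bond C8-O6 forms. At C9, the bond C9-O6 breaks and the new bond C9-O3 forms. Which atoms make up the ring at the saddle point? The reacting atoms form a ring of four atoms there, and going round it you meet C8, O3, C9 and O6. What is new in the product? You find O6 on C8 and O3 on C9, each as a hydroxyl oxygen. Take the labels away and what differs from the reactant? You are left with the handedness drawn at the two carbons, and both marks are reversed. Both barriers are electronic energies in the gas phase, counted from the minimum at the reactant end of the path, on geometries from B3LYP-D3(BJ)/def2-SVP. Between B3LYP/def2-SVP and B3LYP-D3(BJ)/def2-SVP this step's barrier moves by -0.5 kcal/mol: from 88.4 kcal/mol to 87.9 kcal/mol. Of its class 127 steps are computed alike: for them that move has a median of -0.3 kcal/mol, and eight of ten lie between -0.6 kcal/mol and 0.0 kcal/mol: this step lies inside that span. A small median move, -0.3 kcal/mol: the allowance is what to mind; the barrier at B3LYP-D3(BJ)/def2-SVP of a next step computed alike is estimated by its barrier at B3LYP/def2-SVP with the class's median added, give or take 0.3 kcal/mol: it held in eight of ten or more of these steps. With nothing added this step's barriers at B3LYP/def2-SVP and at B3LYP-D3(BJ)/def2-SVP lie 0.5 kcal/mol apart; the class's median added gives a sum of 88.1 kcal/mol, 0.2 kcal/mol away: within the allowance. This step is one of the 127 steps counted.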